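The bonds at issue in `C[C:3](C)=[N+:5](c1ccccc1Cl)[BH3-:4]>>C[CH:3](C)[N:5](c1ccccc1Cl)[BH2:4]` are H4-C3, which forms, and B4-H4, which breaks.

The step drawn here, read from left to right, is a hydride shift from boron to carbon in the Lewis adduct of a borane and an imine. The step starts from the Lewis adduct of the borane and the imine, and the B-N bond stays; the saddle point and the path are computed here for that adduct alone, in the gas phase.

What does the reactant hold at its reacting atoms? B4 carries three hydrogens, H4 among them, and a formal negative charge, and its fourth bond runs to N5. N5 carries a formal positive charge. Beside B4, it has a double bond to C3 and a single bond to a benzene ring. On that ring a chlorine stands on the carbon next to the one bonded to N5. C3 carries two methyl groups.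

What does the product hold at the same atoms? H4 passes from B4 to C3. C3-N5 drops to a single bond. C3 now has four single bonds: to the former H4, to N5 and to the two methyl groups. N5 has three single bonds, to B4, to C3 and to the ring. B4 holds two hydrogens and N5. B4 and N5 are formally neutral in the product.

The geometries are those optimised in the gas phase, and a solvent model enters by single-point energies on them; as its zero a barrier has the reactant at its lowest located minimum; the barriers told here are electronic energies, all at B3LYP-D3(BJ)/def2-SVP. The barrier of this step is 25.1 kcal/mol in the gas phase, 27.2 kcal/mol in a conductor-like polarizable continuum model of toluene; the shift with the change of medium is +2.1 kcal/mol. Among the steps counted for the class, 108 in all, the median shift of the barrier is +1.4 kcal/mol; eight of ten lie between +1.0 kcal/mol and +1.8 kcal/mol; this step is one of the counted; it lies above that span. If a further step of this class is in question, the barrier in the conductor-like model of toluene is estimated as the one in the gas phase plus 1.4 kcal/mol, the margin being 0.4 kcal/mol, the farthest that the span runs from its median; the margin takes up the spread of the shift: how near a continuum model comes to a real solvent is another matter. With this step's own numbers the rule reads 25.1 kcal/mol plus 1.4 kcal/mol, or 26.5 kcal/mol; the barrier computed in the conductor-like model of toluene is 27.2 kcal/mol; the gap, 0.7 kcal/mol, lies outside the margin; without the 1.4 kcal/mol of the rule the gap is 2.1 kcal/mol.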